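In `C1CC1[C@@H:2]([CH2:1][CH:9]=[CH2:8])[CH:5]=[CH2:4]` the stereocentre C2 carries three carbon groups: a cyclopropyl ring, a vinyl group made of C5 and C4, and an allyl group made of C1, C9 and C8. The two alkene ends C4 and C8 are both unsubstituted methylene carbons, and the chain from C4 through C5, C2, C1 and C9 to C8 holds six atoms. The product `C1CC1/[CH:2]=[CH:5]\[CH2:4][CH2:8][CH:9]=[CH2:1]` has the cyclopropyl ring on an alkene carbon, with C2 and C5 now joined by a double bond. Reading one structure against the other, C8-C4 forms and C1-C2 breaks. C2-C5 and C9-C1 each rise to a double bond, while C5-C4 and C8-C9 each drop to a single bond. The cyclopropyl ring is drawn unchanged on both sides.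

At the saddle point the reacting atoms form a ring of six atoms, and its shape is a boat. This saddle point and the minima on both sides of it were optimised at B3LYP-D3(BJ)/def2-SVP in the gas phase; every other level discussed below is a single point on those structures. Two questions are open. How high is the barrier of this step at each level? What does each level give for the energy of the product against the reactant?

A convention is needed for the energies: what follows is electronic energy at B3LYP-D3(BJ)/def2-SVP in the gas phase wherever nothing else is named, with each barrier counted from the reactant at its lowest located minimum. For the barrier, keeping the structures of the saddle point and of the minima on both sides as B3LYP-D3(BJ)/def2-SVP gave them, the barrier in electronic energy above the reactant at its lowest located minimum in the gas phase is 39.4 kcal/mol at B3LYP-D3(BJ)/def2-SVP, 41.4 kcal/mol at B3LYP/6-31G(d), 39.3 kcal/mol at B3LYP-D3(BJ)/6-31G(d), 38.3 kcal/mol at B3LYP-D3(BJ)/def2-TZVP, 45.1 kcal/mol at M06-2X/def2-TZVP and 42.8 kcal/mol at PBE0-D3(BJ)/def2-SVP.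

The reaction energies are taken in the same order of levels. The geometry's own level yields a reaction energy in electronic energy between the separate, relaxed molecules of the two sides at B3LYP-D3(BJ)/def2-SVP in the gas phase that comes to -2.5 kcal/mol. Next come a reaction energy in electronic energy between the separate, relaxed molecules of the two sides at B3LYP/6-31G(d)//B3LYP-D3(BJ)/def2-SVP in the gas phase that comes to -4.0 kcal/mol and a reaction energy in electronic energy between the separate, relaxed molecules of the two sides at B3LYP-D3(BJ)/6-31G(d)//B3LYP-D3(BJ)/def2-SVP in the gas phase that comes to -2.8 kcal/mol. The calculation then gives a reaction energy in electronic energy between the separate, relaxed molecules of the two sides at B3LYP-D3(BJ)/def2-TZVP//B3LYP-D3(BJ)/def2-SVP in the gas phase that comes to -2.6 kcal/mol. The remaining two entries are a reaction energy in electronic energy between the separate, relaxed molecules of the two sides at M06-2X/def2-TZVP//B3LYP-D3(BJ)/def2-SVP in the gas phase that comes to -1.7 kcal/mol and a reaction energy in electronic energy between the separate, relaxed molecules of the two sides at PBE0-D3(BJ)/def2-SVP//B3LYP-D3(BJ)/def2-SVP in the gas phase that comes to -2.5 kcal/mol.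

What remains is the shift of each barrier against the value at the geometry's own level. Going from B3LYP-D3(BJ)/def2-SVP to B3LYP/6-31G(d)//B3LYP-D3(BJ)/def2-SVP, in electronic energy in the gas phase, raises the barrier, counted from the reactant at its lowest located minimum, by 2.0 kcal/mol. Going from B3LYP-D3(BJ)/def2-SVP to B3LYP-D3(BJ)/6-31G(d)//B3LYP-D3(BJ)/def2-SVP, in electronic energy in the gas phase, moves the barrier, counted from the reactant at its lowest located minimum, by 0.1 kcal/mol, which counts as about the same. Going from B3LYP-D3(BJ)/def2-SVP to B3LYP-D3(BJ)/def2-TZVP//B3LYP-D3(BJ)/def2-SVP, in electronic energy in the gas phase, lowers the barrier, counted from the reactant at its lowest located minimum, by 1.1 kcal/mol. Going from B3LYP-D3(BJ)/def2-SVP to M06-2X/def2-TZVP//B3LYP-D3(BJ)/def2-SVP, in electronic energy in the gas phase, raises the barrier, counted from the reactant at its lowest located minimum, by 5.7 kcal/mol. Going from B3LYP-D3(BJ)/def2-SVP to PBE0-D3(BJ)/def2-SVP//B3LYP-D3(BJ)/def2-SVP, in electronic energy in the gas phase, raises the barrier, counted from the reactant at its lowest located minimum, by 3.4 kcal/mol.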